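Take the groups first, and read them off the drawing: `C[Se@@:9](=[O:4])[C@H:3]1CC[CH2:6]1>>C[Se:9][OH:4].C1C[CH:6]=[CH:3]1`. The step drawn here, read from left to right, is a selenoxide syn elimination. The left side is one molecule: a four-membered carbon ring that carries a methyl selenoxide group. What do you find at the reacting atoms? Se9 holds the methyl group, the doubly bonded O4 and the ring carbon C3. C3 carries one hydrogen and is bonded to C6, a methylene carbon with H6 as one of its two hydrogens. And what stands on the right side? You have two separate molecules there. One is cyclobutene. The other is a small selenium compound, in which Se9 bears the methyl group and a hydroxyl group made up of O4 and the former H6. Which bonds are new, and which are gone? O4-H6 forms, as H6 passes from C6 to O4. C6-H6 breaks, C3-Se9 breaks, Se9-O4 drops to a single bond, and C6-C3 rises to a double bond.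

Electronic energies in the gas phase are used throughout; both levels are run on one set of geometries, from B3LYP-D3(BJ)/def2-SVP; each reaction energy is taken between the separate, relaxed molecules of the two sides. From B3LYP/def2-SVP to B3LYP-D3(BJ)/def2-SVP this step's reaction energy goes from 1.9 kcal/mol to 8.7 kcal/mol: a shift of +6.8 kcal/mol. Within the class, over 99 counted steps, the shift has its median at +8.2 kcal/mol; +6.4 kcal/mol to +11.7 kcal/mol holds eight of ten; this step, one of those counted, lies inside that span. As to a further step of the class, add 8.2 kcal/mol to its reaction energy at B3LYP/def2-SVP to estimate the one at B3LYP-D3(BJ)/def2-SVP, give or take 3.5 kcal/mol, that span's farthest reach from its median; that margin is on the change of level alone. Worked on this step, 1.9 kcal/mol plus 8.2 kcal/mol makes 10.1 kcal/mol; the value computed at B3LYP-D3(BJ)/def2-SVP is 8.7 kcal/mol, a gap of 1.4 kcal/mol, inside the margin.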